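Two bonds have to change in `CCC(=O)c1cccc[c:4]1[O:2][C:6](C)=[S:8]>>CCC(=O)c1cccc[c:4]1[S:8][C:6](C)=[O:2]`. C4-S8 forms. C4-O2 breaks. As drawn, from left to right, this step is a 1,3 shift of an aryl group from oxygen to sulfur in O-aryl thiono compounds.

I read it the way I read any scheme, one side of the arrow at a time. On the left, C4 is a carbon of the benzene ring and carries O2. The ring carbon next to C4 carries a ketone with an ethyl group on it. O2 is a single-bonded bridge between C4 and C6, and S8 is bonded to C6 alone, through a double bond. C6 also carries a methyl group. On the right the roles are swapped: S8 is the bridge between C4 and C6, and O2 is bonded to C6 alone, through a double bond. C6 is bonded to both O2 and S8 on each side of the arrow. The ring, the ketone with its ethyl group and the methyl group on C6 are drawn alike on both sides, so what moves is the aryl group, carried at C4 from O2 to S8. In the drawing, O2-C6 rises to a double bond and C6-S8 drops to a single bond.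

A chemist looking at this wants to know what it costs to carry the ring across and what comes back. Some bookkeeping comes before any of that: unless something else is named, an energy here is an electronic energy at B3LYP-D3(BJ)/def2-SVP in the gas phase and a barrier is counted from the minimum at the reactant end of the path. Bond orders are Wiberg bond orders in the IAO basis.

Walking the path from the reactant end, take C4 and its two partners, S8 and O2: the point at 3% of the stretch of the path in which the bonds change has an electronic energy at B3LYP-D3(BJ)/def2-SVP in the gas phase of 14.4 kcal/mol above the minimum at the reactant end of the path, with 2.58 Å for C4-S8 (bond order 0.08), 1.42 Å for C4-O2 (0.93).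

How high is the barrier to carrying C4 from O2 to S8? The calculation gives a 39.1 kcal/mol barrier at B3LYP-D3(BJ)/def2-SVP in the gas phase, in electronic energy, above the minimum at the reactant end of the path. Right beside it stands a 40.1 kcal/mol barrier at ωB97M-V/def2-TZVP//B3LYP-D3(BJ)/def2-SVP in the gas phase, in electronic energy, above the minimum at the reactant end of the path.

Where does the transition state lie on the way from O2 to S8? The transition state lies at 52% of the stretch of the path in which the bonds change. Judged by how far the bond changes have come at the transition state, 55% on average (under 40% early, over 60% late), the transition state is central; the per cent of the stretch says where it lies on the way, which is another measure.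

At the transition state, look again at C4 with S8 and O2: the point at 52% of the stretch of the path in which the bonds change has an electronic energy at B3LYP-D3(BJ)/def2-SVP in the gas phase of 39.1 kcal/mol above the minimum at the reactant end of the path, with 2.20 Å for C4-S8 (bond order 0.61), 1.80 Å for C4-O2 (0.49).

The path goes on beyond the point at 52% of that stretch: the energy there is still 47.3 kcal/mol above the minimum at the product end of the path. The step comes out with a -8.2 kcal/mol reaction energy at B3LYP-D3(BJ)/def2-SVP in the gas phase, in electronic energy, between the minima at the two ends of the path.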